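`C=[C:2]1CC(=O)[C:3](O)([NH2:7])[CH2:1]1`

Which of C2-N7, C2-C1 and C3-N7 has to be made, which has to be broken, and what becomes of C3-C1 in `C=[C:2]1CC(=O)[C:3](O)([NH2:7])[CH2:1]1>>C=[C:2](CC(=O)[C:3](O)=[CH2:1])[NH2:7]`? Sorted by what happens to the bonds, this step stands with steps that start from one molecule, from two public data sets, recomputed alike, in which likewise a carbon-nitrogen bond forms, a carbon-carbon bond breaks, a carbon-nitrogen bond breaks and a carbon-carbon single bond becomes a double bond. Membership goes by the changing bonds and by which of them share an atom, not by what else the molecule bears; the largest member has 10 non-hydrogen atoms.

What is the reactant? It is one neutral molecule, a ring of five carbon atoms that holds a ketone. The ring runs from C1 to C2, on to an unlabelled methylene carbon and the carbonyl carbon, then to C3 and back to C1. C2 carries an exocyclic methylene group. C3 stands next to the carbonyl carbon and carries a hydroxyl group and the amino group, whose nitrogen is N7. C1 is the ring methylene joined to both C2 and C3.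

Which bonds change? C2-N7 forms, and the amino nitrogen is then bound to C2. C2-C1 breaks, and this opens the ring. C3-N7 breaks. C3-C1 rises to a double bond.

What do the reacting atoms make at the saddle point? C1, C2, N7 and C3 form a ring of four atoms.

What is new in the product? It is an open chain. C2 now bears the amino group, and C1 is a terminal methylene group double-bonded to C3, the carbon with the hydroxyl group.

On geometries from B3LYP-D3(BJ)/def2-SVP throughout: electronic energies in the gas phase, with barriers from the minimum at the reactant end of the path. Between B3LYP-D3(BJ)/def2-SVP and ωB97M-V/def2-TZVP this step's barrier moves by +1.8 kcal/mol: from 86.1 kcal/mol to 87.9 kcal/mol. Its class, 419 steps computed alike, has a median of +3.8 kcal/mol for that change, with eight of ten from +0.7 kcal/mol to +7.7 kcal/mol: this step lies inside that span. A median move of +3.8 kcal/mol against an allowance of 3.9 kcal/mol: on a next step of this class computed alike the median settles little; the barrier at B3LYP-D3(BJ)/def2-SVP with the median added came within that allowance of the barrier at ωB97M-V/def2-TZVP in eight of ten or more of these steps. For this step the sum of 86.1 kcal/mol and the median is 89.9 kcal/mol; the barrier at ωB97M-V/def2-TZVP is 87.9 kcal/mol, 2.0 kcal/mol away, within the allowance; without the median the distance is 1.8 kcal/mol; for this one step adding the median widens the miss. This step belongs to the 419 steps counted.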